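The bonds to be made and broken are those at the named atoms in `CC(=O)N[CH2:3][CH2:2][S@@:8](C)=[O:7]>>CC(=O)N[CH:3]=[CH2:2].C[S:8][OH:7]`. H3-O7 forms. H3-C3 breaks. C2-S8 breaks. As drawn, from left to right, this step is a sulfoxide syn elimination. The reactant is an acetamide whose nitrogen carries a two-carbon chain ending at a sulfur atom. C3 bears the amide nitrogen, H3 and one further hydrogen, and C2 bears S8 and two hydrogens. S8 is a stereocentre as drawn, with a methyl group and the doubly bonded O7 beside C2. H3 passes from C3 to O7. C3-C2 rises to a double bond. One product is an acetamide with a vinyl group on nitrogen, and the other is methanesulfenic acid, with S8 singly bonded to O7 and O7 bearing the former H3. One level serves throughout, B3LYP-D3(BJ)/def2-SVP, and the energies are electronic; each barrier stands above the reactant at its lowest located minimum; the structures are the gas-phase ones throughout, and a solvent model is laid on them in single-point calculations. This step's barrier stands at 29.5 kcal/mol in a conductor-like polarizable continuum model of acetonitrile and at 29.2 kcal/mol in the SMD (solvation model based on density) continuum model of acetonitrile, a shift of -0.3 kcal/mol with the change of model. Among the steps counted for the class, 96 in all, this change of model moves the barrier by -0.8 kcal/mol in the median; -1.0 kcal/mol to -0.4 kcal/mol covers eight of ten steps; this step, itself counted, lies above that span. If a further step of this class is in question, its barrier in the conductor-like model of acetonitrile less 0.8 kcal/mol stands for the one in the SMD model of acetonitrile; the margin on that is 0.4 kcal/mol (so far does the span reach from its median); the margin takes up the spread of the shift: how near a continuum model comes to a real solvent is another matter. On the present step 29.5 kcal/mol less 0.8 kcal/mol comes out at 28.7 kcal/mol; in the SMD model of acetonitrile the calculation finds 29.2 kcal/mol; the two lie 0.5 kcal/mol apart, outside the margin; without the 0.8 kcal/mol of the rule the gap is 0.3 kcal/mol, the smaller of the two: here the 0.8 kcal/mol takes the estimate further off. A basis as small as def2-SVP describes oxidised sulfur poorly. On the same geometries the more reliable ωB97M-V/def2-TZVP puts this step's gas-phase barrier 12.0 kcal/mol higher than B3LYP-D3(BJ)/def2-SVP does.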